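`Fc1ccccc1[C:2]([CH:6]=[C:5]=[O:10])=[O:7].CO[C:1]#[CH:8]>>CO[c:1]1[o:7][c:2](-c2ccccc2F)[cH:6][c:5](=[O:10])[cH:8]1`

`Fc1c(F)c(F)c([C:2]([CH:6]=[C:5]=[O:10])=[O:7])c(F)c1F.CO[C:1]#[CH:8]>>CO[c:1]1[o:7][c:2](-c2c(F)c(F)c(F)c(F)c2F)[cH:6][c:5](=[O:10])[cH:8]1`

The pair shown is made of two reactions of a single class: each time, from left to right as drawn, a [4+2] cycloaddition of an alpha-oxoketene with an alkyne to a 4H-pyran-4-one.

The single change between the two structures is the group on C2: a 2-fluorophenyl group in the 2-fluorophenyl member, a pentafluorophenyl group in the pentafluorophenyl member. In the 2-fluorophenyl group one fluorine stands on a ring carbon beside the point of attachment; in the pentafluorophenyl group each of the five remaining ring carbons bears fluorine. On the left-hand side of each member stand two molecules. One is an alpha-oxoketene, in which C2 carries the changed group, is doubly bonded to O7 and singly bonded to C6, and C6, C5 and O10 form a chain of two consecutive double bonds. The other is an alkyne with a triple bond C1-C8, a methoxy group on C1 and a hydrogen on C8. On the right-hand side stands one molecule, a six-membered ring of O7, C1, C8, C5, C6 and C2, with the methoxy group on C1, O10 as a carbonyl oxygen on C5 and the changed group on C2. In both members the right-hand side has two new bonds, O7-C1 and C5-C8, which close the ring. No pair of atoms bonded on the left-hand side is unbonded on the right-hand side. O7-C2 drops to a single bond, C6-C5 drops to a single bond, and C2-C6 rises to a double bond; C1-C8, triple on the left-hand side, is double on the right-hand side. The changed group sits on C2 on both sides, directly on an atom whose bonds change. That atom is next to O7, an atom of the new bond O7-C1, and two bonds away from C5, an atom of the new bond C5-C8. The fluorine atoms of the group lie further off.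

Right-hand side less left-hand side, taken between the separate, relaxed molecules of the two sides: that is either member's reaction energy; reactants and products keep the structures optimised at B3LYP-D3(BJ)/def2-SVP, at whichever level their energy is computed; a difference of 1.0 kcal/mol or less is too close to call; above that, the lower reaction energy is the more negative or less positive one; gas phase and electronic energy are common to the four reaction energies.

For the reaction energy at M06-2X/def2-TZVP the calculation returns -69.7 kcal/mol for the 2-fluorophenyl member and -70.7 kcal/mol for the pentafluorophenyl member: too close to call, the difference being 1.0 kcal/mol.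

At ωB97M-V/def2-TZVP, -70.0 kcal/mol is computed as the reaction energy of the 2-fluorophenyl member, -71.3 kcal/mol as that of the pentafluorophenyl member, so that the pentafluorophenyl member lies 1.3 kcal/mol lower.

Run the pentafluorophenyl member's reaction forwards and the 2-fluorophenyl member's backwards, on paper: the energy of that exchange is the pentafluorophenyl member's reaction energy less the 2-fluorophenyl member's.

Between M06-2X/def2-TZVP and ωB97M-V/def2-TZVP the shifts in reaction energy are -0.3 kcal/mol for the 2-fluorophenyl member, -0.6 kcal/mol for the pentafluorophenyl member; the difference was -1.0 kcal/mol and becomes -1.3 kcal/mol: a change of 0.3 kcal/mol.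

For this class the count runs over 335 pairs, which draw on 231 reactions: one reaction energy shifts by 0.5 kcal/mol and a pair's difference by 0.3 kcal/mol (median sizes); in eight pairs out of ten the difference changes by 0.6 kcal/mol at most; a lower member is named at M06-2X/def2-TZVP in 215 pairs; at ωB97M-V/def2-TZVP that member stays lower in 203, gives way in none, and the call is too close in 12; the pairs counted for the class include this pair.

If a further pair from the class is to be judged, estimate the difference at ωB97M-V/def2-TZVP by the one at M06-2X/def2-TZVP; eight times out of ten the two lie within 0.6 kcal/mol; the lower member stays the lower in 203 of 215 pairs that can be ranked; one reaction energy alone shifts by 0.5 kcal/mol in the median, more than the 0.3 kcal/mol of a difference but short of double; the accuracy of either level is not what these counts test.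

The rule, applied to this pair, misses by 0.3 kcal/mol, within the 0.6 kcal/mol allowed; the call is too close at M06-2X/def2-TZVP; at ωB97M-V/def2-TZVP the lower reaction energy belongs to the pentafluorophenyl member.

How often such an estimate holds was counted on some computed cases of the class; for further cases it may hold less often.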